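`CO[C:1]([O:6][CH2:2][C:8](O[Si](C)(C)C)=[CH2:4])=[S:5]>>CO[C:1](=[O:6])[S:5][CH2:4][C:8](O[Si](C)(C)C)=[CH2:2]`

`CO[C:1]([O:6][CH2:2][C:8](c1ccccc1)=[CH2:4])=[S:5]>>CO[C:1](=[O:6])[S:5][CH2:4][C:8](c1ccccc1)=[CH2:2]`

The pair shown is made of two reactions of a single class: from left to right as drawn, a [3,3] rearrangement of an O-allylic thiono compound to the S-allylic thiolo compound, drawn as one step each time.

Both the trimethylsiloxy member and the phenyl member keep the methoxy group on C1 and the three-carbon chain of C2, C8 and C4 on each side of the arrow. On the left-hand side of each reaction, C1 carries a double bond to S5 and a single bond to O6; O6 is bonded to the methylene carbon C2, C2 to C8, and C8 carries a double bond to the terminal methylene carbon C4. On the right-hand side, S5 links C1 to C4, and C2 is the terminal methylene carbon. The right-hand side has the new bond S5-C4, and O6-C2 is gone. C1-O6 rises to a double bond, S5-C1 drops to a single bond, C2-C8 rises to a double bond and C8-C4 drops to a single bond. The one group that is changed stands on C8 on both sides: a trimethylsiloxy group, joined through its oxygen, in the trimethylsiloxy member, and a phenyl ring in the phenyl member. C8 is itself an atom whose bonds change, and it is next to C2, which parts from O6, and C4, which takes up S5.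

Structures are not part of the comparison: reactants and products are those of B3LYP-D3(BJ)/def2-SVP, and so are the harmonic frequencies; either member's reaction energy is a difference between the reactant and the product, each at its lowest located minimum: right-hand side less left-hand side; only the kind of energy changes; level and medium stay B3LYP-D3(BJ)/def2-SVP and the gas phase; lower means further towards the negative; at 1.0 kcal/mol or less apart, two reaction energies are too close to call; a molecule's zero-point-corrected energy takes in, beside the electronic energy, the energy that its harmonic vibrations keep at absolute zero.

In electronic energy the reaction energy of the trimethylsiloxy member is -17.1 kcal/mol and that of the phenyl member -15.0 kcal/mol; the two differ by 2.1 kcal/mol, with the trimethylsiloxy member the lower.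

Taken in the zero-point-corrected energy, the reaction energy is -17.7 kcal/mol in the trimethylsiloxy member's case and -15.9 kcal/mol in the phenyl member's, so that the trimethylsiloxy member lies 1.8 kcal/mol lower.

Subtracting the trimethylsiloxy member's reaction energy from the phenyl member's gives the energy of a formal exchange: the phenyl member's reaction forwards, the trimethylsiloxy member's backwards.

The trimethylsiloxy member's reaction energy shifts by -0.6 kcal/mol between electronic energy and the zero-point-corrected energy; the phenyl member's shifts by -0.9 kcal/mol; with its sign, the difference is +2.1 kcal/mol before and +1.8 kcal/mol after the change, 0.3 kcal/mol apart.

From 121 reactions of this class 143 pairs were formed and counted: this change of the kind of energy shifts a reaction energy by 0.9 kcal/mol and the difference within a pair by 0.1 kcal/mol, median sizes; in eight pairs out of ten the difference changes by at most 0.2 kcal/mol; of 64 pairs with a lower member in electronic energy, that member is still the lower in the zero-point-corrected energy in 60, the other one in none, and the call is too close in 4; that count includes this pair.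

If the pair is a new one of this class, take the difference in the zero-point-corrected energy to be its value in electronic energy: within 0.2 kcal/mol of that value eight times out of ten; in 60 of the 64 ranked pairs the lower member stays the same; the 0.1 kcal/mol of a difference compares with 0.9 kcal/mol for a reaction energy on its own: at least double; the accuracy of the harmonic treatment is not what these counts test.

The rule, applied to this pair, misses by 0.3 kcal/mol, outside the 0.2 kcal/mol allowed; the trimethylsiloxy member stays the lower member, in electronic energy and in the zero-point-corrected energy.

How often such an estimate holds was counted on some computed cases of the class; for further cases it may hold less often.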